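`O=[C:6]1[CH2:7]/[C:5](=C\Cc2ccccc2)[O:3]1`

C5 bears no hydrogen: it is bonded to the ring oxygen O3, to the methylene carbon C7 and, through an exocyclic double bond, to a carbon that carries one hydrogen and a benzyl group. C7 carries two hydrogens and stands between C5 and C6. C6 is a carbonyl carbon, with a doubly bonded oxygen outside the ring and a single bond to O3. O3 therefore links the carbonyl carbon C6 to the alkene carbon C5. One methylene group separates the phenyl ring from the exocyclic double bond. The molecule is `O=[C:6]1[CH2:7]/[C:5](=C\Cc2ccccc2)[O:3]1`, and its ring has four members: C5, O3, C6 and C7. The reaction as drawn is `O=[C:6]1[CH2:7]/[C:5](=C\Cc2ccccc2)[O:3]1>>O=[C:6]=[O:3].C(Cc1ccccc1)=[C:5]=[CH2:7]`.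

As drawn, from left to right, this step is a loss of carbon dioxide from a 4-alkylidene beta-lactone to an allene.

Two bonds of the ring break in this step: C7-C6 and O3-C5. These two stand opposite each other in the ring, so the ring comes apart into two fragments of two ring atoms each, C6 with O3 and C5 with C7. The other two ring bonds stay in place and change in kind. At C5, the bond to O3 is lost and C7-C5 rises to a double bond. At C6, the bond to C7 is lost and C6-O3 rises to a double bond. No bond forms between atoms that were apart in the reactant, and no hydrogen moves.

The fragment holding C6 is `O=[C:6]=[O:3]`, carbon dioxide: C6 keeps its carbonyl oxygen, and O3 becomes its second doubly bonded oxygen. The fragment holding C5 is `C(Cc1ccccc1)=[C:5]=[CH2:7]`. In it, C5 is the central carbon of the allene, with one double bond to C7 and one to the carbon bearing the hydrogen and the benzyl group. C7 keeps its two hydrogens and becomes a methylene end. The exocyclic double bond of the reactant survives as the second double bond of the allene, and the benzyl group stays as drawn. No atom in the three structures carries a formal charge.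

Energies are electronic, at B3LYP-D3(BJ)/def2-SVP in the gas phase, counted from the minimum at the reactant end of the path; how far a bond has come means the share made of its change in Wiberg bond order between the path's two ends.

47.5 kcal/mol is the barrier, -2.9 kcal/mol the reaction energy.

The saddle point has C7-C6 at 1.81 Å (bond order 0.53) and O3-C5 at 2.12 Å (bond order 0.21).

The 39 steps of its class, computed alike, have a median of 61% for how far the two breaking bonds have come at the saddle point, and eight of ten lie between 60% and 63%; here it is 61% on the mean: this step lies at that median.

Halved at the median of their reaction energies, -3.5 kcal/mol, these steps show a median of 62% at the saddle points of the more downhill half and of 61% in the other half: within a point of each other: in this class the two halves do not part; this step is of the less downhill half.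

Its class beside two others computed alike, in the order of their median reaction energies; each gives that median and the median of how far the bonds have come at the saddle points: a 1,3-dipolar cycloaddition of an azide to an alkyne, 156 steps: -66.5 kcal/mol, 22%; a cycloreversion of a primary ozonide to a carbonyl oxide and a carbonyl compound, 32 steps: -10.1 kcal/mol, 54%; this step's class, 39 steps: -3.5 kcal/mol, 61%.

Of every 100 steps of this step's class 0 have the bond in C7-C6's place further along at the saddle point, 97 the one in O3-C5's place, and in 3 the two are level or no call can be made; in this step O3-C5 is the further along.

Eight of ten or more of the steps of this step's class keep within 2 points of its median; allow for as much on a next step of the class.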